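One look at the drawing, and the first thought comes: `c1ccc(/[CH:9]=[CH:8]/[CH:5]=[CH:1]/COC[CH:3]=[CH2:2])nc1>>c1ccc([C@@H:9]2[CH2:2][C@H:3]3COC[C@@H:1]3[CH:5]=[CH:8]2)nc1`.

As drawn, from left to right, this step is an intramolecular Diels-Alder reaction.

The forecaster pictured a diene on the four carbons C9, C8, C5 and C1 meeting a plain terminal alkene on C3 and C2. I check that against the labels. C9 carries the pyridine ring. C1 carries a tether of carbon, oxygen and carbon. That tether ends on C3. C2 is the terminal methylene. Good, the drawing is clear. Two bonds form: C1-C3 and C9-C2. C5-C8 rises to a double bond. C1-C5 drops to a single bond. C8-C9 drops to a single bond. C3-C2 drops to a single bond. The product holds a five-membered ring with the oxygen in it, fused to a six-membered ring. That much I can read off myself.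

Now I follow the forecaster, one guess at a time. The forecaster reasoned that the short tether would force C1-C3 into place. It expected that bond to be the shorter of the two. The forecaster reasoned that C9-C2 should stay well above it in length. It argued that any radical or charge developing at C9 would spread into the pyridine ring. It guessed a length for each bond on that reasoning.

Next, the height of the barrier. The forecaster reasoned that the barrier would carry the cost of folding an extended conjugated chain into a compact shape. It reasoned that a trans ring fusion through a three-atom tether would add to that cost. It judged that the pyridyl-conjugated diene and the unactivated alkene would be poorly matched. It thought that no strong donor and acceptor pairing would help. It guessed a barrier from those costs.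

One question remains, the position of the transition state. The forecaster concluded that partial bonds of that kind would give a central transition state, midway between reactant and product.

That is the whole forecast. Now I turn to the calculation and take each item in turn. How high is the climb? I fix the convention before I touch an energy: barriers are counted from the reactant at its lowest located minimum; unless something else is named they are given in electronic energy, in the gas phase, at ωB97M-V/def2-TZVP//B3LYP-D3(BJ)/def2-SVP. The calculation gives a barrier in electronic energy above the reactant at its lowest located minimum at ωB97M-V/def2-TZVP//B3LYP-D3(BJ)/def2-SVP in the gas phase that comes to 26.3 kcal/mol. The blind forecast of 27.0 kcal/mol for the barrier in electronic energy above the reactant at its lowest located minimum at ωB97M-V/def2-TZVP//B3LYP-D3(BJ)/def2-SVP in the gas phase was 0.7 kcal/mol too high, which counts as a hit. I note the far side of the step too. Past the saddle point comes a reaction energy of -33.0 kcal/mol in electronic energy between the separate, relaxed molecules of the two sides at ωB97M-V/def2-TZVP//B3LYP-D3(BJ)/def2-SVP in the gas phase.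

Back to the saddle point itself. It has a trans ring fusion. Where do the two new bonds stand there? I take C1-C3 on its own. The optimised structure has C1-C3 measuring 2.12 Å at the transition state. The forecast of 2.15 Å for C1-C3 was 0.03 Å too long, which counts as a hit. For scale, I set down C1-C3 measuring 1.53 Å at the product end of the path.

Then C9-C2. The computed saddle point has C9-C2 measuring 2.33 Å at the transition state. The forecast of 2.45 Å for C9-C2 was 0.12 Å too long, which counts as a hit. For scale again, I set down C9-C2 measuring 1.56 Å at the product end of the path. Side by side, C1-C3 at the transition state, 2.12 Å, is shorter than C9-C2, 2.33 Å.

Lengths are settled. Now I want bond orders, and I define them once: the charges are IAO charges and the bond orders are of Wiberg's kind, in the IAO basis, at B3LYP-D3(BJ)/def2-SVP. In the calculation, the bond order of C1-C3 at the transition state, 0.39, is larger than that of C9-C2, 0.33. Along the diene chain I find a C1-C5 bond order of 1.42 at the transition state, a C5-C8 bond order of 1.43 and a C8-C9 bond order of 1.43. The alkene has a C3-C2 bond order of 1.50.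

How far has each new bond come? C1-C3 stands at 40% of its change in bond order. C9-C2 stands at 34% of its change in bond order. The saddle point has a synchronicity of 0.92 at the transition state. The path runs in one stage. The two forming bonds have made 37% of their change in bond order on average at the transition state. The blind forecast that the transition state would be central does not hold: the transition state is early.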